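Start with what sits where. In `C[C:2](C)=[S+:6][O-:5]`, C2 carries two methyl groups and a double bond to S6, and S6 carries O5, with a formal plus charge on sulfur and a formal minus charge on oxygen. In `CC(C)OC[C:4]#[CH:9]`, C9 is the bare end of the triple bond and holds one hydrogen, while C4 carries a methylene group, and that methylene leads through an ether oxygen to an isopropyl group. The reaction as drawn is `C[C:2](C)=[S+:6][O-:5].CC(C)OC[C:4]#[CH:9]>>CC(C)OC[C:4]1=[CH:9][C:2](C)(C)[S:6][O:5]1`. The step drawn here, read from left to right, is a 1,3-dipolar cycloaddition of a sulfine (a thiocarbonyl oxide) to an alkyne. Two bonds form, C2-C9 and O5-C4. C2-S6 drops to a single bond, and C9-C4, a triple bond on the left, is a double bond on the right. At the saddle point the reacting atoms form a ring of five atoms.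

A chemist planning this step has two questions. How high is the barrier, and how much does that number depend on the level used? The saddle point and the minima on both sides were optimised at B3LYP-D3(BJ)/def2-SVP, and every other level here is a single point on those geometries. The setting, unless another is named: electronic energy, B3LYP-D3(BJ)/def2-SVP, the gas phase, with a barrier measured from the separated molecules.

The calculation finds an 11.9 kcal/mol barrier above the separated molecules, in electronic energy at B3LYP-D3(BJ)/def2-SVP in the gas phase. For the two sides of the reaction it has a -62.0 kcal/mol reaction energy between the separate, relaxed molecules of the two sides, in electronic energy at B3LYP-D3(BJ)/def2-SVP in the gas phase.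

Keep the geometries and change the basis set first. That single point gives a 19.6 kcal/mol barrier above the separated molecules, in electronic energy at B3LYP-D3(BJ)/def2-TZVP//B3LYP-D3(BJ)/def2-SVP in the gas phase. Beside it stands a -43.3 kcal/mol reaction energy between the separate, relaxed molecules of the two sides, in electronic energy at B3LYP-D3(BJ)/def2-TZVP//B3LYP-D3(BJ)/def2-SVP in the gas phase. Set against B3LYP-D3(BJ)/def2-SVP, B3LYP-D3(BJ)/def2-TZVP//B3LYP-D3(BJ)/def2-SVP raises the barrier, counted from the separated molecules, by 7.7 kcal/mol; both barriers are in electronic energy in the gas phase.

Now take another functional, with the basis set of the geometry's own level. Here the result is an 11.4 kcal/mol barrier above the separated molecules, in electronic energy at PBE0-D3(BJ)/def2-SVP//B3LYP-D3(BJ)/def2-SVP in the gas phase. The two sides come out at a -68.9 kcal/mol reaction energy between the separate, relaxed molecules of the two sides, in electronic energy at PBE0-D3(BJ)/def2-SVP//B3LYP-D3(BJ)/def2-SVP in the gas phase. Set against B3LYP-D3(BJ)/def2-SVP, PBE0-D3(BJ)/def2-SVP//B3LYP-D3(BJ)/def2-SVP moves the barrier, counted from the separated molecules, by 0.5 kcal/mol: the two values count as about the same; both barriers are in electronic energy in the gas phase.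

Then comes a third functional, taken with each of the two basis sets in turn. The first of the pair gives a 16.8 kcal/mol barrier above the separated molecules, in electronic energy at ωB97X-D/def2-SVP//B3LYP-D3(BJ)/def2-SVP in the gas phase, along with a -66.6 kcal/mol reaction energy between the separate, relaxed molecules of the two sides, in electronic energy at ωB97X-D/def2-SVP//B3LYP-D3(BJ)/def2-SVP in the gas phase. Set against B3LYP-D3(BJ)/def2-SVP, ωB97X-D/def2-SVP//B3LYP-D3(BJ)/def2-SVP raises the barrier, counted from the separated molecules, by 4.9 kcal/mol; both barriers are in electronic energy in the gas phase. The second of the pair gives a 24.5 kcal/mol barrier above the separated molecules, in electronic energy at ωB97X-D/def2-TZVP//B3LYP-D3(BJ)/def2-SVP in the gas phase, along with a -48.1 kcal/mol reaction energy between the separate, relaxed molecules of the two sides, in electronic energy at ωB97X-D/def2-TZVP//B3LYP-D3(BJ)/def2-SVP in the gas phase. Set against B3LYP-D3(BJ)/def2-SVP, ωB97X-D/def2-TZVP//B3LYP-D3(BJ)/def2-SVP raises the barrier, counted from the separated molecules, by 12.6 kcal/mol; both barriers are in electronic energy in the gas phase.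

The last level is a fourth functional, used with one basis set only. It gives a 22.3 kcal/mol barrier above the separated molecules, in electronic energy at M06-2X/def2-TZVP//B3LYP-D3(BJ)/def2-SVP in the gas phase, along with a -49.6 kcal/mol reaction energy between the separate, relaxed molecules of the two sides, in electronic energy at M06-2X/def2-TZVP//B3LYP-D3(BJ)/def2-SVP in the gas phase. Set against B3LYP-D3(BJ)/def2-SVP, M06-2X/def2-TZVP//B3LYP-D3(BJ)/def2-SVP raises the barrier, counted from the separated molecules, by 10.4 kcal/mol; both barriers are in electronic energy in the gas phase.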